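I start with the drawing: `c1csc([C:7]#[CH:1])c1.C[B:8](C)[Cl:9]>>C[B:8](C)/[CH:1]=[C:7](/c1cccs1)[Cl:9]`. C1 carries one hydrogen. C7 carries the thiophene ring, bound at the ring carbon next to sulfur. On the left, C1 and C7 are joined by a triple bond. B8 carries two methyl groups and Cl9. On the right, C1 keeps its hydrogen and holds B8. C7 holds Cl9 and the ring. C1-C7 is drawn double there. I count the changes. C1-B8 forms. C7-Cl9 forms. B8-Cl9 breaks. That makes two bonds formed and one broken.

The step drawn here, read from left to right, is a haloboration of an alkyne, boron and the halogen adding to one side over four centres.

Now the real question: what is the barrier of this step? There is one saddle point, and I can quote its height in several ways. How high is it in the energy I choose as my reference? How far does that number move when the level changes on the same geometries? How far does it move when a continuum solvent enters? I leave all of these open and take them in that order.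

I fix the ground rules before I touch any number. My convention: read every energy as electronic energy at ωB97M-V/def2-TZVP on geometries from B3LYP-D3(BJ)/def2-SVP in the gas phase unless the sentence names something else, and every barrier as measured from the complex of the two partners.

Now the height. The calculation gives a 17.9 kcal/mol barrier above the complex of the two partners, in electronic energy at ωB97M-V/def2-TZVP//B3LYP-D3(BJ)/def2-SVP in the gas phase. That is my reference number.

Next I keep the geometries and swap the level. Side by side, the barrier in electronic energy above the complex of the two partners in the gas phase, always with the saddle point and the minima on both sides as optimised at B3LYP-D3(BJ)/def2-SVP, comes to 14.5 kcal/mol at B3LYP-D3(BJ)/def2-SVP, 19.4 kcal/mol at M06-2X/6-31G(d), 18.0 kcal/mol at ωB97X-D/def2-SVP, 19.3 kcal/mol at ωB97X-D/def2-TZVP and 17.9 kcal/mol at ωB97M-V/def2-TZVP.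

Now I set each level against the one that made the geometries, one pair at a time. One pair: from B3LYP-D3(BJ)/def2-SVP to M06-2X/6-31G(d)//B3LYP-D3(BJ)/def2-SVP the barrier, counted from the complex of the two partners, rises by 4.9 kcal/mol; both barriers are in electronic energy in the gas phase. A second pair: from B3LYP-D3(BJ)/def2-SVP to ωB97X-D/def2-SVP//B3LYP-D3(BJ)/def2-SVP the barrier, counted from the complex of the two partners, rises by 3.5 kcal/mol; both barriers are in electronic energy in the gas phase. A third pair: from B3LYP-D3(BJ)/def2-SVP to ωB97X-D/def2-TZVP//B3LYP-D3(BJ)/def2-SVP the barrier, counted from the complex of the two partners, rises by 4.8 kcal/mol; both barriers are in electronic energy in the gas phase.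

Last comes the medium. I stay at the level of the geometries and alter only the surroundings. I take one solvent under two continuum models, then another solvent under the same two. For the one solvent, the barrier, counted from the complex of the two partners, falls by 3.9 kcal/mol on the way from the gas phase into a conductor-like polarizable continuum model of acetonitrile, at B3LYP-D3(BJ)/def2-SVP, in electronic energy. Beside that, the barrier, counted from the complex of the two partners, falls by 3.8 kcal/mol on the way from the gas phase into the SMD (solvation model based on density) continuum model of acetonitrile, at B3LYP-D3(BJ)/def2-SVP, in electronic energy. Then the other solvent: the barrier, counted from the complex of the two partners, falls by 1.9 kcal/mol on the way from the gas phase into a conductor-like polarizable continuum model of toluene, at B3LYP-D3(BJ)/def2-SVP, in electronic energy. And beside that, the barrier, counted from the complex of the two partners, falls by 2.2 kcal/mol on the way from the gas phase into the SMD (solvation model based on density) continuum model of toluene, at B3LYP-D3(BJ)/def2-SVP, in electronic energy.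

I leave the barrier now. Where does the step lead? I compare the two ends of the path at two levels.

The path has a reaction energy of -9.2 kcal/mol between the minima at the two ends of the path, in electronic energy at B3LYP-D3(BJ)/def2-SVP in the gas phase. The step shows a reaction energy of -7.0 kcal/mol between the minima at the two ends of the path, in electronic energy at ωB97M-V/def2-TZVP//B3LYP-D3(BJ)/def2-SVP in the gas phase.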